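`C[Si](C)(C)[C@@H:2]1[C:6](=O)[CH:4]=[C:7]1C1CC1>>C[Si](C)(C)/[CH:2]=[C:7](\C1CC1)[CH:4]=[C:6]=O`

`COC[C:7]1=[CH:4][C:6](=O)[C@@H:2]1[Si](C)(C)C>>COC/[C:7]([CH:4]=[C:6]=O)=[CH:2]\[Si](C)(C)C`

The two reactions shown share their class: either one, taken from left to right as drawn, is an electrocyclic ring opening of a cyclobutenone to a vinylketene.

The cyclopropyl member and the methoxymethyl member share their core: each starts from a four-membered ring ketone with a ring double bond and a trimethylsilyl group on the ring, and each ends as an open chain with a ketene at one end. Going round the ring on the left-hand side, C2 carries the trimethylsilyl group and is bonded to the carbonyl carbon C6 and to C7, C6 is bonded to C4, and C4 is double-bonded to C7. On the right-hand side the chain runs from C2 through C7 and C4 to C6, which keeps its oxygen. C6-C2 breaks. C7-C2 rises to a double bond, C6-C4 rises to a double bond, and C4-C7 drops to a single bond. The one group changed sits on C7: a cyclopropyl ring in the cyclopropyl member, a methoxymethyl chain in the methoxymethyl member. C7 is itself an atom whose bonds change, a ring carbon on the left-hand side and a chain carbon on the right-hand side, and the group stands on it on both sides. In the methoxymethyl member the oxygen of the group stands one carbon away from C7.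

Which member has the lower, that is the more negative, reaction energy is said only for differences above 1.0 kcal/mol; the level B3LYP-D3(BJ)/def2-SVP and the gas phase are common to the four reaction energies; either member's reaction energy is a difference between the reactant and the product, each at its lowest located minimum: right-hand side less left-hand side; structures are not part of the comparison: reactants and products are those of B3LYP-D3(BJ)/def2-SVP, and so are the harmonic frequencies; in the zero-point-corrected energy each molecule's electronic energy is raised by the zero-point energy of its harmonic vibrations.

The cyclopropyl member's reaction energy in electronic energy amounts to 1.8 kcal/mol, the methoxymethyl member's to -3.8 kcal/mol, so that the methoxymethyl member lies 5.6 kcal/mol lower.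

In the zero-point-corrected energy, 0.8 kcal/mol is computed as the reaction energy of the cyclopropyl member, -4.7 kcal/mol as that of the methoxymethyl member, so that the methoxymethyl member lies 5.5 kcal/mol lower.

The methoxymethyl member's reaction energy less the cyclopropyl member's equals the energy of an exchange on paper, in which the methoxymethyl member's reaction runs forwards and the cyclopropyl member's backwards.

As the kind of energy changes, the cyclopropyl member's reaction energy shifts by -1.0 kcal/mol, the methoxymethyl member's by -0.9 kcal/mol; the difference between the two changes by 0.1 kcal/mol, from -5.6 kcal/mol to -5.5 kcal/mol.

From 256 reactions of this class 275 pairs were formed and counted: this change of the kind of energy shifts a reaction energy by 1.1 kcal/mol and the difference within a pair by 0.2 kcal/mol, median sizes; in eight pairs out of ten the difference changes by at most 0.4 kcal/mol; a lower member can be named in electronic energy in 198 pairs: in the zero-point-corrected energy the same member is lower in 193, the other in none, and the call is too close in 5; this pair is part of that count.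

Looking ahead to the next pair of this class, take the difference in the zero-point-corrected energy to be its value in electronic energy: within 0.4 kcal/mol of that value eight times out of ten; of the 198 ranked pairs the ranking survives in 193; the 0.2 kcal/mol of a difference compares with 1.1 kcal/mol for a reaction energy on its own: at least double; the counts compare one setting with the other and give no verdict on the harmonic treatment.

In this pair the difference changes by 0.1 kcal/mol, within the rule's 0.4 kcal/mol; the ranking is the same both times: the methoxymethyl member lies lower in electronic energy and in the zero-point-corrected energy.

How often such an estimate holds was counted on some computed cases of the class; for further cases it may hold less often.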